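`[N:4]1=[CH:3][O:5][C@@H:9]2[CH2:2][C@H:6]12`

At the saddle point the reacting atoms form a ring of six: C2, C9, O5, C3, N4 and C6. The case is the opening of the bicyclic reactant `[N:4]1=[CH:3][O:5][C@@H:9]2[CH2:2][C@H:6]12` to the open chain `[N:4](/[CH:3]=[O:5])=[CH:6]/[CH:9]=[CH2:2]`, written in full as `[N:4]1=[CH:3][O:5][C@@H:9]2[CH2:2][C@H:6]12>>[N:4](/[CH:3]=[O:5])=[CH:6]/[CH:9]=[CH2:2]`. In the reactant a three-membered carbon ring made of C2, C6 and C9 is fused along its C6 to C9 edge to a five-membered ring that holds O5, C3 and N4. Two single bonds have to go. C2-C6 breaks, which opens the three-membered ring, and C9-O5 breaks, which opens the five-membered one. Around the ring of six the remaining bonds change places as drawn. C2-C9 rises to a double bond and gives the terminal methylene end of the product. O5-C3 rises to a double bond and leaves a formyl group on nitrogen. C3-N4 drops to a single bond, and N4-C6 rises to a double bond. The link between C6 and C9 stays single on both sides of the arrow and joins the two new double bonds of the chain.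

Nothing in these drawings says what such a reorganisation costs. How high is the barrier, and how far does the number depend on the level at which it is evaluated? To fix the convention: unless something else is named, an energy here is an electronic energy at B3LYP-D3(BJ)/def2-SVP in the gas phase, and a barrier is counted from the minimum at the reactant end of the path. The saddle point and the minima on both sides of it were optimised at B3LYP-D3(BJ)/def2-SVP; every other level enters as a single point on those structures.

For the climb out of the bicyclic minimum the calculation gives a 44.7 kcal/mol barrier in electronic energy above the minimum at the reactant end of the path at B3LYP-D3(BJ)/def2-SVP in the gas phase. The next level in the series yields a 44.9 kcal/mol barrier in electronic energy above the minimum at the reactant end of the path at B3LYP/def2-SVP//B3LYP-D3(BJ)/def2-SVP in the gas phase. Then the calculation gives a 51.6 kcal/mol barrier in electronic energy above the minimum at the reactant end of the path at M06-2X/def2-TZVP//B3LYP-D3(BJ)/def2-SVP in the gas phase. For the remaining level it gives a 48.7 kcal/mol barrier in electronic energy above the minimum at the reactant end of the path at ωB97M-V/def2-TZVP//B3LYP-D3(BJ)/def2-SVP in the gas phase.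

The reaction energies are a separate matter. On which side of zero does the open chain lie? The calculation gives a reaction energy in electronic energy between the minima at the two ends of the path at B3LYP-D3(BJ)/def2-SVP in the gas phase that comes to -6.4 kcal/mol. Next comes a reaction energy in electronic energy between the minima at the two ends of the path at B3LYP/def2-SVP//B3LYP-D3(BJ)/def2-SVP in the gas phase that comes to -6.2 kcal/mol. The third level returns a reaction energy in electronic energy between the minima at the two ends of the path at M06-2X/def2-TZVP//B3LYP-D3(BJ)/def2-SVP in the gas phase that comes to 1.8 kcal/mol. The fourth returns a reaction energy in electronic energy between the minima at the two ends of the path at ωB97M-V/def2-TZVP//B3LYP-D3(BJ)/def2-SVP in the gas phase that comes to -0.3 kcal/mol.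

What remains is the displacement of the barrier for this one saddle point, taken in the same order of levels. According to the calculation, set against B3LYP-D3(BJ)/def2-SVP, B3LYP/def2-SVP//B3LYP-D3(BJ)/def2-SVP moves the barrier, counted from the minimum at the reactant end of the path, by 0.2 kcal/mol, which counts as about the same, both in electronic energy in the gas phase. Set against B3LYP-D3(BJ)/def2-SVP, M06-2X/def2-TZVP//B3LYP-D3(BJ)/def2-SVP raises the barrier, counted from the minimum at the reactant end of the path, by 6.9 kcal/mol, both in electronic energy in the gas phase. Set against B3LYP-D3(BJ)/def2-SVP, ωB97M-V/def2-TZVP//B3LYP-D3(BJ)/def2-SVP raises the barrier, counted from the minimum at the reactant end of the path, by 4.0 kcal/mol, both in electronic energy in the gas phase.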